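The step as drawn is `C[N+:4](=[CH2:8])[CH-:7]/[CH:2]=[C:10](/c1c(F)c(F)c(F)c(F)c1F)[CH3:3]>>C[N:4]([CH3:8])/[CH:7]=[CH:2]\[C:10](c1c(F)c(F)c(F)c(F)c1F)=[CH2:3]`. On the left, N4 carries a methyl group and is double-bonded to the methylene carbon C8. Its other neighbour, C7, bears the formal negative charge that stands against the positive charge on N4. C7 is joined to C2, and C2 is double-bonded to C10. C10 carries two groups: the pentafluorophenyl ring and the methyl carbon C3, which holds H3. On the right, C8 is a methyl carbon on N4 and C3 is a methylene end on C10.

Which bonds have to change? H3-C8 forms and H3-C3 breaks. In the drawing, C3-C10 rises to a double bond and C2-C7 rises to a double bond. C10-C2 drops to a single bond, and N4-C8 drops to a single bond. The step drawn here, read from left to right, is a [1,6] shift of hydrogen from a methyl group, cis to the dipole on the far carbon of the vinyl group, to the methylene end of a vinyl azomethine ylide, giving an N-methyl-1-aminodiene.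

How high is the barrier to this shift? The saddle point and the minima on both sides were optimised at B3LYP-D3(BJ)/def2-SVP, and every other level here is a single point on those geometries. The level is B3LYP-D3(BJ)/def2-SVP in the gas phase, the energies are given in electronic energy and a barrier is counted from the reactant at its lowest located minimum, unless something else is named. In the calculation, the passage of H3 from C3 to C8 costs a 7.5 kcal/mol barrier in electronic energy above the reactant at its lowest located minimum at B3LYP-D3(BJ)/def2-SVP in the gas phase.

What do the single points give for that barrier? The first of them yields a 9.6 kcal/mol barrier in electronic energy above the reactant at its lowest located minimum at M06-2X/def2-TZVP//B3LYP-D3(BJ)/def2-SVP in the gas phase. The remaining one yields a 5.3 kcal/mol barrier in electronic energy above the reactant at its lowest located minimum at PBE0-D3(BJ)/def2-SVP//B3LYP-D3(BJ)/def2-SVP in the gas phase.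

How do the two ends of the step stand to each other? For the optimised structures, the calculation arrives at a reaction energy of -16.6 kcal/mol in electronic energy between the reactant and the product, each at its lowest located minimum at B3LYP-D3(BJ)/def2-SVP in the gas phase. The first single point brings a reaction energy of -19.3 kcal/mol in electronic energy between the reactant and the product, each at its lowest located minimum at M06-2X/def2-TZVP//B3LYP-D3(BJ)/def2-SVP in the gas phase. The remaining one brings a reaction energy of -16.8 kcal/mol in electronic energy between the reactant and the product, each at its lowest located minimum at PBE0-D3(BJ)/def2-SVP//B3LYP-D3(BJ)/def2-SVP in the gas phase.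

How far does each barrier stand from the one at the level of the geometry? In electronic energy in the gas phase, the change from B3LYP-D3(BJ)/def2-SVP to M06-2X/def2-TZVP//B3LYP-D3(BJ)/def2-SVP raises the barrier, counted from the reactant at its lowest located minimum, by 2.1 kcal/mol. Next, in electronic energy in the gas phase, the change from B3LYP-D3(BJ)/def2-SVP to PBE0-D3(BJ)/def2-SVP//B3LYP-D3(BJ)/def2-SVP lowers the barrier, counted from the reactant at its lowest located minimum, by 2.2 kcal/mol.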